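`C[C-:3]=[N+:1]=[C:6](O)[C:4](C)=[CH2:2]`

Five atoms make up the ring in which everything happens here: C3, N1, C6, C4 and C2. In the open-chain starting material `C[C-:3]=[N+:1]=[C:6](O)[C:4](C)=[CH2:2]` four of the five links are already there. C3 is the carbon that carries the formal negative charge and a methyl group; it is bonded to N1, which carries the formal positive charge. N1 is bonded to C6, the carbon with the hydroxyl group. C6 is bonded to C4, which holds a methyl group, and C4 ends in the methylene carbon C2. The two ends of this chain, C3 and C2, are unconnected.

The product `C[C:3]1=[N:1][C:6](O)=[C:4](C)[CH2:2]1` is the five-membered ring. Reading the two drawings side by side, the bookkeeping is simple. C2-C3 forms and closes the ring. C2-C4 drops to a single bond. C6-C4 rises to a double bond. C6-N1 drops to a single bond. The formal charges on C3 and N1 are gone in the product as drawn.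

For someone who wants to know whether this open-chain species has any lifetime, three questions are open. How high is the climb to ring closure? Where on the way does the top of the hill lie? And how close have C2 and C3 come to each other at that top?

Two conventions are needed for the answers. For the energies, what follows is electronic energy at B3LYP-D3(BJ)/def2-SVP in the gas phase wherever nothing else is named, with each barrier counted from the minimum at the reactant end of the path. For the bonding, by bond order is meant the Wiberg bond order in the IAO basis.

Now walk along the path from the open chain toward the ring, keeping an eye on the one bond that has to be made from nothing. The place to stop is the summit, and the thing to look at there is the gap between the methylene carbon and the charged carbon. The calculation finds that 32% into the stretch of the path in which the bonds change, the electronic energy at B3LYP-D3(BJ)/def2-SVP in the gas phase stands at 8.4 kcal/mol above the minimum at the reactant end of the path; C2-C3 is 2.48 Å long (bond order 0.29). As for the position of the summit, the transition state comes at 32% of the stretch of the path in which the bonds change, and judged by how far the bond changes have come, the transition state is early.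

That point is the top of the profile, which answers the question of the climb. The calculation gives an 8.4 kcal/mol barrier in electronic energy above the minimum at the reactant end of the path at B3LYP-D3(BJ)/def2-SVP in the gas phase. A single-point energy on the same geometries gives a 6.7 kcal/mol barrier in electronic energy above the minimum at the reactant end of the path at ωB97M-V/def2-TZVP//B3LYP-D3(BJ)/def2-SVP in the gas phase.

Is there any resting place between the summit and the ring, some intermediate that a chemist has to reckon with? On this the calculation is clear: the path has a single stage.

Where on the far side of the hill does the new bond reach its midpoint? By the calculation, C2-C3 is half changed at 53% of the stretch of the path in which the bonds change.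

What remains is the product end of the path. The things to look at there are the distance between C2 and C3, now that the ring is all but shut, and the energy relative to the open chain. Close to the end of the stretch the calculation shows this state of affairs: 98% into the stretch of the path in which the bonds change, the electronic energy at B3LYP-D3(BJ)/def2-SVP in the gas phase stands at -32.7 kcal/mol above the minimum at the reactant end of the path; C2-C3 is 1.67 Å long (bond order 0.95).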